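`CC(C)[C:8]1=[C:6](Cl)[C:3](=[O:4])[C:5](=[O:1])[O:2]1>>CC(C)[C:8]([C:6](Cl)=[C:3]=[O:4])=[O:2].[C-:5]#[O+:1]`

`COC(=O)O[C:8]1=[C:6](Cl)[C:3](=[O:4])[C:5](=[O:1])[O:2]1>>COC(=O)O[C:8]([C:6](Cl)=[C:3]=[O:4])=[O:2].[C-:5]#[O+:1]`

Taken from left to right as drawn, the one reaction is a loss of carbon monoxide from a furan-2,3-dione to an alpha-oxoketene and so is the other.

The isopropyl member and the methoxycarbonyloxy member share one ring core and one set of bond changes. On the left-hand side of each stands a single neutral molecule: a five-membered ring of four carbon atoms and one oxygen atom, with a chlorine atom on one ring carbon and two adjacent carbonyl groups. On the right-hand side of each stand two molecules: carbon monoxide, made up of C5 and O1, and an open-chain alpha-oxoketene, made up of all the other atoms. Two bonds break, O2-C5 and C5-C3, and the ring opens. O2-C8 rises to a double bond, which makes O2 a carbonyl oxygen on C8. C3-C6 rises to a double bond, which gives the ketene unit of C6, C3 and O4. C6-C8 drops to a single bond. C5-O1 rises to a triple bond. The one changed group is the substituent on C8: an isopropyl group, bound through its central carbon, in the isopropyl member, and a methoxycarbonyloxy group, bound through an oxygen atom, in the methoxycarbonyloxy member. On both sides of both reactions this group sits directly on C8, the atom that carries O2-C8 and C6-C8.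

At neither level is a structure relaxed again: reactants and products stand as optimised at B3LYP-D3(BJ)/def2-SVP; both reaction energies are defined alike: the difference between the separate, relaxed molecules of the two sides, with the left-hand side subtracted; lower means further towards the negative; at 1.0 kcal/mol or less apart, two reaction energies are too close to call; what is compared throughout is the electronic reaction energy in the gas phase.

At B3LYP-D3(BJ)/def2-SVP, 25.3 kcal/mol is computed as the reaction energy of the isopropyl member, 13.3 kcal/mol as that of the methoxycarbonyloxy member, so that the methoxycarbonyloxy member lies 12.0 kcal/mol lower.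

The reaction energies at B3LYP-D3(BJ)/def2-TZVP are 19.7 kcal/mol (the isopropyl member) and 7.5 kcal/mol (the methoxycarbonyloxy member), so that the methoxycarbonyloxy member lies 12.2 kcal/mol lower.

The difference, the methoxycarbonyloxy member's reaction energy less the isopropyl member's, is what a formal exchange would cost or give: the methoxycarbonyloxy member's reaction forwards together with the isopropyl member's backwards.

Between B3LYP-D3(BJ)/def2-SVP and B3LYP-D3(BJ)/def2-TZVP the shifts in reaction energy are -5.6 kcal/mol for the isopropyl member, -5.8 kcal/mol for the methoxycarbonyloxy member; the difference reads -12.0 kcal/mol at B3LYP-D3(BJ)/def2-SVP and -12.2 kcal/mol at B3LYP-D3(BJ)/def2-TZVP and so changes by 0.2 kcal/mol.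

In this class, where 345 pairs of 238 reactions are counted, signs aside, the median is 6.5 kcal/mol for a reaction energy's shift and 0.3 kcal/mol for a difference's change, and 0.7 kcal/mol bounds the change in eight pairs out of ten; ranking is possible at B3LYP-D3(BJ)/def2-SVP for 200 pairs: at B3LYP-D3(BJ)/def2-TZVP the ranking comes out the same in 190, opposite in none, too close to call in 10; that count includes this pair.

For one more pair from the class, the difference at B3LYP-D3(BJ)/def2-TZVP can be put equal to the one at B3LYP-D3(BJ)/def2-SVP, a rule that is off by 0.7 kcal/mol or less eight times out of ten; the ranking is kept in 190 of 200 ranked pairs; single reaction energies are shifted at least twice as much, 6.5 kcal/mol against 0.3 kcal/mol in the median; what is measured is the change of level, not the error of either level.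

Held against that rule, this pair's difference changes by 0.2 kcal/mol, within the rule's 0.7 kcal/mol; at B3LYP-D3(BJ)/def2-SVP as at B3LYP-D3(BJ)/def2-TZVP, the lower reaction energy belongs to the methoxycarbonyloxy member.

How often such an estimate holds was counted on some computed cases of the class; for further cases it may hold less often.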